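Question: for the rearrangement `C/[CH:5]=[C:3](/N)[C:2](=[O:4])[NH:7]C>>C[CH:5]([C:3](N)=[C:2]=[O:4])[NH:7]C`, what would one forecast from the structures alone for the transition state and the barrier, and how does each forecast stand against the calculation?

On seeing the structures, the forecaster thought of a shift of the methylamino nitrogen N7 from the carbonyl carbon C2 to the alkene carbon C5. The drawn structures say this much. In the reactant `C/[CH:5]=[C:3](/N)[C:2](=[O:4])[NH:7]C` N7 is bonded to C2, which carries O4 and is joined to C3, and C3 is doubly bonded to C5. In the product `C[NH:7][CH:5](C)[C:3](N)=[C:2]=[O:4]` N7 sits on C5. N7-C5 forms and N7-C2 breaks. C3-C5 drops to a single bond, and C2-C3 rises to a double bond. The reacting atoms N7, C2, C3 and C5 form a ring of four atoms at the transition state.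

The forecaster reasoned that the nitrogen would have to hold on to both carbons at once through poor overlap in this tight ring. It reasoned that the step should cost a great deal of energy, because a delocalised amide would be traded for a cumulated carbonyl unit and the conjugation of the enamine would be given up. The forecaster held that the amino group on C3 and the methyl group on C5 would help only slightly. The forecaster inferred that a product lying so high should shape the transition state in its own image, so that it should come late. It expected the old bond to nitrogen to be largely gone and the new one substantially made at that point, and it guessed both distances as strongly stretched, with the forming one the longer. For the barrier it expected a very high value of the kind it thought typical for four-centre shifts.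

Now the calculation, geometry to begin with. It locates a saddle point with a single imaginary frequency of 606i cm-1, and along the path the bonds change in one stage. The ring there shows N7-C5 at 1.93 Å and N7-C2 at 1.54 Å at the transition state. For reference, the calculation gives N7-C2 measuring 1.36 Å at the reactant end of the path and N7-C5 measuring 1.47 Å at the product end of the path. The motion across the saddle point can be divided between the two bonds: N7-C5 makes up 94% of the stretching of the two forming and breaking bonds in the imaginary mode.

How far have the bonds changed there? A convention is needed here: bond orders are Wiberg bond orders in the IAO basis and charges are IAO charges, at B3LYP-D3(BJ)/def2-SVP. The calculation gives a bond order of 0.54 for N7-C5 at the transition state and a bond order of 0.83 for N7-C2. On the scale from reactant to product, the two forming and breaking bonds have made 43% of their change in bond order on average. The backbone shows a bond order of 1.21 for C3-C5, a bond order of 1.31 for C2-C3 and a bond order of 1.65 for C2-O4. At the carbon that receives the nitrogen the calculation gives a charge of -0.22 e on C5 at the reactant end of the path and a charge of 0.01 e on C5 at the transition state.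

How high is the climb? For the energies, barriers are counted from the minimum at the reactant end of the path; unless something else is named they are given in electronic energy, in the gas phase, at ωB97M-V/def2-TZVP//B3LYP-D3(BJ)/def2-SVP. The calculation gives a 66.4 kcal/mol barrier in electronic energy above the minimum at the reactant end of the path at ωB97M-V/def2-TZVP//B3LYP-D3(BJ)/def2-SVP in the gas phase. Across the whole step it gives a reaction energy of 33.1 kcal/mol in electronic energy between the minima at the two ends of the path at ωB97M-V/def2-TZVP//B3LYP-D3(BJ)/def2-SVP in the gas phase.

The verdicts follow item by item. On the position of the saddle point, the blind forecast that the transition state would be late does not hold: the transition state is central. On the new bond, the blind forecast of 2.05 Å for N7-C5 at the transition state came out 0.12 Å too long, which counts as a hit. On the old bond, the forecast of 1.95 Å for N7-C2 came out 0.41 Å too long. On the energy, the blind forecast of 55.0 kcal/mol for the barrier in electronic energy above the minimum at the reactant end of the path at ωB97M-V/def2-TZVP//B3LYP-D3(BJ)/def2-SVP in the gas phase came out 11.4 kcal/mol too low.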